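`C[C@H:4]1[CH:5]=[CH:2][CH2:8][S@@:7](=O)[O:6]1>>C/[CH:4]=[CH:5]/[CH:2]=[CH2:8].O=[S:7]=[O:6]`

`O=[N+]([O-])c1cccc([C@H:4]2[CH:5]=[CH:2][CH2:8][S@@:7](=O)[O:6]2)c1>>O=[N+]([O-])c1cccc(/[CH:4]=[CH:5]/[CH:2]=[CH2:8])c1.O=[S:7]=[O:6]`

Read from left to right, both reactions drawn here are of one class: each is a retro-hetero-Diels-Alder loss of sulfur dioxide from a sultine to a diene.

The methyl member and the 3-nitrophenyl member share one six-membered ring, which runs from C4 through C5, C2, C8, S7 and O6 back to C4. This ring holds a double bond between C5 and C2, a methylene carbon at C8, and a sulfur atom, S7, that is bonded to the ring oxygen O6 and doubly bonded to one oxygen outside the ring. In both members, C8-S7 breaks, and in the same step C4-O6 breaks. C8-C2 rises to a double bond. C5-C4 rises to a double bond. C2-C5 drops to a single bond. O6-S7 rises to a double bond. The one group that is changed stands on C4, an atom that loses its bond to O6, and C4 also carries one hydrogen. In the methyl member this group is a methyl group. In the 3-nitrophenyl member it is a benzene ring joined to C4 through one ring carbon, with a nitro group meta to that carbon and so further off from the reacting atoms. The four carbons C4, C5, C2 and C8 leave as an open chain, a diene that keeps the group on its end carbon C4, while C8 becomes a terminal methylene. S7 leaves with its two oxygens as sulfur dioxide, the same product in both members.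

Both kinds of energy are asked on one set of geometries, optimised at B3LYP-D3(BJ)/def2-SVP, with the harmonic frequencies from there; which barrier is the lower is said only for gaps over 1.0 kcal/mol; a barrier means, for both members, the height above the reactant at its lowest located minimum; the level and the medium stay the same throughout: B3LYP-D3(BJ)/def2-SVP, in the gas phase; 298.15 K and 1 atm, ideal gas, are the conditions of the free energies.

The methyl member's barrier stands at 18.8 kcal/mol and the 3-nitrophenyl member's at 17.2 kcal/mol in electronic energy: the 3-nitrophenyl member has the lower one, by 1.6 kcal/mol.

In free energy the calculation gives 16.3 kcal/mol for the methyl member and 15.3 kcal/mol for the 3-nitrophenyl member: the two lie 1.0 kcal/mol apart, too close to call.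

Between electronic energy and free energy the two barriers move by -2.5 kcal/mol (the methyl member) and -1.9 kcal/mol (the 3-nitrophenyl member); the 3-nitrophenyl member's barrier less the methyl member's makes a gap of -1.6 kcal/mol before the change and of -1.0 kcal/mol after, a move of 0.6 kcal/mol.

Among 240 counted pairs that 221 reactions of the class form, barriers move by 2.0 kcal/mol in the median, gaps by 0.3 kcal/mol, each taken without its sign; in eight of ten pairs the gap moves by 0.6 kcal/mol at most; counted over the 117 pairs whose gap is called in electronic energy: the same order in free energy in 109, the other order in none, too close to call in 8; this pair is one of those counted.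

For a further pair of this class, the estimate of the gap in free energy is the gap in electronic energy, to within 0.6 kcal/mol in eight cases of ten; against a gap's 0.3 kcal/mol, a barrier's own median move is 2.0 kcal/mol: twice as much or more; these numbers leave aside how near the harmonic treatment comes to the truth.

With 0.6 kcal/mol, the move of this pair's gap lies within the 0.6 kcal/mol that eight of ten keep; the order of the two is called in electronic energy and too close to call in free energy.

How often such an estimate holds was counted on some computed cases of the class; for further cases it may hold less often.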